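Take the step as drawn, `Fc1c(F)c(F)c(-[c:6]2[n:4][n:2][cH:5][n:3][n:11]2)c(F)c1F.[CH:10]#[CH:1]>>Fc1c(F)c(F)c([C@@:6]23[N:4]=[N:2][C@@H:5]([N:3]=[N:11]2)[CH:1]=[CH:10]3)c(F)c1F`, and look first at what sits on the reacting atoms. C6 carries the pentafluorophenyl group, C5 carries only a hydrogen, and C1 and C10 are the two carbons of acetylene, with one hydrogen each. Two bonds form, C6-C10 and C5-C1. N4-N2 and N11-N3 each rise to a double bond. The step drawn here, read from left to right, is a Diels-Alder reaction of an azine with an alkyne.

What should you expect from the structures alone? The forecaster reasoned that the pentafluorophenyl group would pull the vacant orbitals of the ring lower and so lower the barrier. Acetylene should be a poor donor, and it would have to bend at a cost in energy. For the reaction energy, the forecaster reasoned that two new carbon-carbon sigma bonds would outweigh the lost alkyne pi bond and the lost stabilisation of the ring. The bridged bicycle should give part of that back, and the balance should be clearly downhill.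

How high is the barrier, then? The level is ωB97M-V/def2-TZVP//B3LYP-D3(BJ)/def2-SVP in the gas phase, the energies are given in electronic energy and a barrier is counted from the separated molecules, unless something else is named. The calculation arrives at a barrier of 18.2 kcal/mol at ωB97M-V/def2-TZVP//B3LYP-D3(BJ)/def2-SVP in the gas phase, in electronic energy, above the separated molecules. The blind forecast of 21.0 kcal/mol for the barrier in electronic energy above the separated molecules at ωB97M-V/def2-TZVP//B3LYP-D3(BJ)/def2-SVP in the gas phase turned out 2.8 kcal/mol too high.

Now walk through the kinds of energy. With zero-point energy you read a barrier of 19.2 kcal/mol at ωB97M-V/def2-TZVP//B3LYP-D3(BJ)/def2-SVP in the gas phase, in electronic energy with zero-point energy, above the separated molecules. Enthalpy brings a barrier of 18.1 kcal/mol at ωB97M-V/def2-TZVP//B3LYP-D3(BJ)/def2-SVP in the gas phase, in enthalpy, above the separated molecules. The free energy of activation is the difference in free energy between the saddle point and the separated reactants. For that quantity you find a barrier of 29.8 kcal/mol at ωB97M-V/def2-TZVP//B3LYP-D3(BJ)/def2-SVP in the gas phase, in free energy (harmonic, 1 atm), above the separated molecules. Treating the low modes after Grimme gives a barrier of 29.8 kcal/mol at ωB97M-V/def2-TZVP//B3LYP-D3(BJ)/def2-SVP in the gas phase, in free energy (low modes after Grimme, 1 atm), above the separated molecules. A change of standard state leaves you with a barrier of 27.9 kcal/mol at ωB97M-V/def2-TZVP//B3LYP-D3(BJ)/def2-SVP in the gas phase, in free energy (harmonic, 1 M), above the separated molecules. With the Grimme treatment as well, you reach a barrier of 27.9 kcal/mol at ωB97M-V/def2-TZVP//B3LYP-D3(BJ)/def2-SVP in the gas phase, in free energy (low modes after Grimme, 1 M), above the separated molecules.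

What do other methods say on the same structures? Keeping the structures of the saddle point and of the minima on both sides as B3LYP-D3(BJ)/def2-SVP gave them, the barrier in electronic energy above the separated molecules in the gas phase is 13.8 kcal/mol at B3LYP-D3(BJ)/def2-SVP, 19.2 kcal/mol at B3LYP/6-31G(d), 17.7 kcal/mol at M06-2X/def2-TZVP, 10.5 kcal/mol at PBE0-D3(BJ)/def2-SVP and 18.2 kcal/mol at ωB97M-V/def2-TZVP. Step by step, going from B3LYP-D3(BJ)/def2-SVP to B3LYP/6-31G(d)//B3LYP-D3(BJ)/def2-SVP, in electronic energy in the gas phase, raises the barrier, counted from the separated molecules, by 5.4 kcal/mol. Next, going from B3LYP-D3(BJ)/def2-SVP to M06-2X/def2-TZVP//B3LYP-D3(BJ)/def2-SVP, in electronic energy in the gas phase, raises the barrier, counted from the separated molecules, by 3.9 kcal/mol. Then going from B3LYP-D3(BJ)/def2-SVP to PBE0-D3(BJ)/def2-SVP//B3LYP-D3(BJ)/def2-SVP, in electronic energy in the gas phase, lowers the barrier, counted from the separated molecules, by 3.3 kcal/mol.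

And a solvent? Going from the gas phase to a conductor-like polarizable continuum model of acetonitrile at B3LYP-D3(BJ)/def2-SVP, in electronic energy, moves the barrier, counted from the separated molecules, by 0.0 kcal/mol: the two values count as about the same. Going from the gas phase to the SMD (solvation model based on density) continuum model of acetonitrile at B3LYP-D3(BJ)/def2-SVP, in electronic energy, moves the barrier, counted from the separated molecules, by 1.0 kcal/mol: the two values count as about the same. Going from the gas phase to a conductor-like polarizable continuum model of toluene at B3LYP-D3(BJ)/def2-SVP, in electronic energy, moves the barrier, counted from the separated molecules, by 0.1 kcal/mol: the two values count as about the same. Going from the gas phase to the SMD (solvation model based on density) continuum model of toluene at B3LYP-D3(BJ)/def2-SVP, in electronic energy, raises the barrier, counted from the separated molecules, by 1.9 kcal/mol.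

Where does the step lead? The path ends with a -34.6 kcal/mol reaction energy at ωB97M-V/def2-TZVP//B3LYP-D3(BJ)/def2-SVP in the gas phase, in electronic energy, between the minima at the two ends of the path. The same two minima show a -34.2 kcal/mol reaction energy at B3LYP-D3(BJ)/def2-SVP in the gas phase, in electronic energy, between the minima at the two ends of the path. The separate molecules have a -39.0 kcal/mol reaction energy at ωB97M-V/def2-TZVP//B3LYP-D3(BJ)/def2-SVP in the gas phase, in electronic energy, between the separate, relaxed molecules of the two sides. The blind forecast of -22.0 kcal/mol for the reaction energy in electronic energy between the separate, relaxed molecules of the two sides at ωB97M-V/def2-TZVP//B3LYP-D3(BJ)/def2-SVP in the gas phase turned out 17.0 kcal/mol too high.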